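In `CC(N)[CH:3](N)[OH:8]>>CC(N)[C:3](N)=[O:8].[H][H]` H8-H3 forms. C3-H3 breaks, and O8-H8 breaks. The class of this step gathers steps that start from one molecule, drawn from two public data sets and recomputed alike, in each of which, as here, a hydrogen-hydrogen bond forms, a carbon-hydrogen bond breaks, a hydrogen-oxygen bond breaks and a carbon-oxygen single bond becomes a double bond. The class takes in which changing bonds share an atom and leaves out all else in a structure; in size the members go up to 9 non-hydrogen atoms. The reactant `CC(N)[CH:3](N)[OH:8]` is a hemiaminal built on a three-carbon chain that ends in a methyl group. The other end of the chain is C3, a carbon with four single bonds: to H3, to O8, to the nitrogen of an amino group and to the middle carbon of the chain. That middle carbon carries a second amino group, a hydrogen and the methyl group. O8 is a hydroxyl oxygen, bonded to C3 and H8. The reactant is drawn neutral, with no formal charge on any atom. H3 and H8 stand on neighbouring atoms and leave as one molecule, dihydrogen `[H][H]`. At the saddle point the reacting atoms C3, O8, H8 and H3 form a ring of four atoms. The organic product is `CC(N)[C:3](N)=[O:8]`, alaninamide. C3-O8 rises to a double bond, and C3, the carbonyl carbon of this primary amide, now bears O8, the amino nitrogen and the middle carbon. The geometries come from B3LYP-D3(BJ)/def2-SVP; the barriers, electronic energies in the gas phase, count from the minimum at the reactant end of the path. The barrier of this step: 72.9 kcal/mol at M06-2X/def2-TZVP; 69.8 kcal/mol at ωB97M-V/def2-TZVP; the move, -3.1 kcal/mol. That move has a median of -1.8 kcal/mol in its class (106 steps computed alike) and runs from -2.7 kcal/mol to -1.4 kcal/mol in eight of ten: this step lies under the lower end of that span. The barrier at ωB97M-V/def2-TZVP of a next step computed alike is estimated by its barrier at M06-2X/def2-TZVP with the class's median added, give or take 0.9 kcal/mol: it held in eight of ten or more of these steps. With nothing added this step's barriers at M06-2X/def2-TZVP and at ωB97M-V/def2-TZVP lie 3.1 kcal/mol apart; with the median added the sum reads 71.1 kcal/mol and misses by 1.3 kcal/mol: outside the allowance. This step is one of the 106 steps counted.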